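The five-membered ring of `C[C:9]1=[C:8](C#N)[C:3](=[O:1])[C:2](=[O:6])[O:10]1` holds four carbons and one oxygen. C9 carries the methyl group and is bonded to the ring oxygen O10. C8 carries the cyano group and is double-bonded to C9. C3 and C2 are neighbouring carbonyl carbons, with O1 on C3 and O6 on C2, and C2 closes the ring at O10.

The step as drawn is `C[C:9]1=[C:8](C#N)[C:3](=[O:1])[C:2](=[O:6])[O:10]1>>C[C:9]([C:8](C#N)=[C:3]=[O:1])=[O:10].[C-:2]#[O+:6]`. As drawn, from left to right, this step is a loss of carbon monoxide from a furan-2,3-dione to an alpha-oxoketene. O10-C2 and C2-C3 break, which takes C2 and O6 out of the ring as `[C-]#[O+]`. As drawn, O10-C9 rises to a double bond, C3-C8 rises to a double bond, C2-O6 rises to a triple bond and C8-C9 drops to a single bond.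

From the structures one would expect C2-C3 to give way ahead of O10-C2. The forecaster reasoned that a bond between two carbonyl carbons should be intrinsically weak. It argued that both carbons would be electron-poor and offer each other no pi donation. The forecaster judged the ester bond O10-C2 to be stiffer for its partial double-bond character. The forecaster pictured C2-C3 stretching substantially while O10-C2 stayed fairly intact. The path should then run in two recognizable stages over one saddle, with carbon monoxide released on the far side. The forecaster concluded that such a saddle would sit centrally in the overall progress. The forecaster assumed that the cyano group would lower the cost somewhat through conjugation with the forming ketene. It expected the release of so stable a small molecule to keep the barrier below that of a plain carbon-carbon homolysis.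

For the numbers along the path, the setting, unless another is named: electronic energy, B3LYP-D3(BJ)/def2-SVP, the gas phase, with a barrier measured from the minimum at the reactant end of the path. Throughout, bond orders are Wiberg bond orders in the IAO basis.

At C2 the two ring bonds can be followed along the path, and the point at 24% of the stretch of the path in which the bonds change has an electronic energy at B3LYP-D3(BJ)/def2-SVP in the gas phase of 19.2 kcal/mol above the minimum at the reactant end of the path, with 1.83 Å for O10-C2 (bond order 0.48), 1.74 Å for C2-C3 (0.71).

Do O10-C2 and C2-C3 change together or one after the other? The blind forecast that C2-C3 would change before O10-C2 along the path does not hold: along the path C2-C3 lags behind O10-C2. O10-C2 is half changed at 24% of the stretch of the path in which the bonds change, and C2-C3 is half changed at 44% of that stretch.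

Where does the transition state lie? 55% of that stretch lies before the transition state. The blind forecast that the transition state would be central does not hold: judged by how far the bond changes have come at the transition state, 74% on average (under 40% early, over 60% late), the transition state is late; the per cent of the stretch says where it lies on the way, which is another measure. At the transition state, O10-C2 is further along than C2-C3.

In how many stages does the path run? The blind forecast that the path would run in two stages does not hold: the path runs in one stage.

How high is the saddle? The calculation gives a barrier that comes to 26.5 kcal/mol in electronic energy above the minimum at the reactant end of the path at ωB97M-V/def2-TZVP//B3LYP-D3(BJ)/def2-SVP in the gas phase. Beside it stands a barrier that comes to 27.8 kcal/mol in electronic energy above the minimum at the reactant end of the path at B3LYP-D3(BJ)/def2-SVP in the gas phase. The blind forecast of 32.0 kcal/mol for the barrier in electronic energy above the minimum at the reactant end of the path at B3LYP-D3(BJ)/def2-SVP in the gas phase was 4.2 kcal/mol too high.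

Then, with O10-C2 and C2-C3 in view once more, the point at 98% of the stretch of the path in which the bonds change has an electronic energy at B3LYP-D3(BJ)/def2-SVP in the gas phase of 25.0 kcal/mol above the minimum at the reactant end of the path, with 2.51 Å for O10-C2 (bond order 0.06), 2.71 Å for C2-C3 (0.05).

At 98% of that stretch the path is not yet at its end: the energy there lies 5.0 kcal/mol above the minimum at the product end of the path. The calculation finds a reaction energy that comes to 20.0 kcal/mol in electronic energy between the minima at the two ends of the path at B3LYP-D3(BJ)/def2-SVP in the gas phase.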